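The structures as drawn place groups on both carbon atoms that join. In `N#C[C:2]#[N+:3][O-:4]` the carbon C2 carries a cyano group and is drawn with a triple bond to N3, which bears the positive formal charge; O4, at the end of the chain, bears the negative one. In `COC(=O)[C:7](OC(C)=O)=[CH2:8]` the alkene carbon C7 holds both a methyl ester group and an acetoxy group, while C8 is a plain methylene end. The product `COC(=O)[C@@:7]1(OC(C)=O)[C:2](C#N)=[N:3][O:4][CH2:8]1` is a five-membered ring as drawn. C2-C7 forms and O4-C8 forms. C2-N3 drops to a double bond, and C7-C8 drops to a single bond. C7 becomes a stereocentre with four different neighbours, next to the carbon that keeps the cyano group.

At the saddle point the reacting atoms form a ring of five atoms, and the carbonyl group of the methyl ester is s-cis to the reacting C7-C8 double bond. The saddle point and the minima on both sides were optimised at B3LYP-D3(BJ)/def2-SVP in the gas phase; every other level enters as a single point on those structures. What remains open is put as questions. How high is the barrier at each of the levels applied? What does each give for the reaction energy? By how much does each barrier differ from that of the level of the optimisation?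

A convention comes before any value: energies are given in electronic energy at B3LYP-D3(BJ)/def2-SVP in the gas phase, unless something else is named, and a barrier is counted from the separated molecules. For the barriers, with the saddle point and the minima on both sides kept as optimised at B3LYP-D3(BJ)/def2-SVP, the barrier in electronic energy above the separated molecules in the gas phase comes to 10.5 kcal/mol at B3LYP-D3(BJ)/def2-SVP, 15.6 kcal/mol at M06-2X/6-311+G(d,p) and 13.6 kcal/mol at M06-2X/6-31G(d).

The reaction energies form a separate matter. The level of the optimisation yields a reaction energy in electronic energy between the separate, relaxed molecules of the two sides at B3LYP-D3(BJ)/def2-SVP in the gas phase that comes to -40.1 kcal/mol. On the same structures, the calculation finds a reaction energy in electronic energy between the separate, relaxed molecules of the two sides at M06-2X/6-311+G(d,p)//B3LYP-D3(BJ)/def2-SVP in the gas phase that comes to -47.5 kcal/mol. The remaining level returns a reaction energy in electronic energy between the separate, relaxed molecules of the two sides at M06-2X/6-31G(d)//B3LYP-D3(BJ)/def2-SVP in the gas phase that comes to -51.9 kcal/mol.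

There remain the shifts of the barrier, in the same order of levels and for this one saddle point alone. As for the former single point, in electronic energy in the gas phase, the change from B3LYP-D3(BJ)/def2-SVP to M06-2X/6-311+G(d,p)//B3LYP-D3(BJ)/def2-SVP raises the barrier, counted from the separated molecules, by 5.1 kcal/mol. As for the latter, in electronic energy in the gas phase, the change from B3LYP-D3(BJ)/def2-SVP to M06-2X/6-31G(d)//B3LYP-D3(BJ)/def2-SVP raises the barrier, counted from the separated molecules, by 3.2 kcal/mol.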